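In `[CH2:5]=[CH:7][CH2:4][S:9][CH:6]=[CH2:3]>>[CH2:5]([CH:7]=[CH2:4])[CH2:3][CH:6]=[S:9]` one bond has to be made, C3-C5, and one has to be broken, S9-C4. As drawn, from left to right, this step is a Claisen-type [3,3]-sigmatropic rearrangement of an allyl vinyl or allyl aryl ether, sulfide or amine.

Notes to self, reading the reactant from the drawing: it is an open chain with sulfur in the middle, and S9 carries two carbons and no hydrogen. On one side sits the three-carbon allyl arm. C4 is the methylene bound to S9, C7 is the methine next to it, and C5 is the methylene end, with C7-C5 drawn as the double bond. On the other side sits the two-carbon vinyl arm. C6 is the methine bound to S9 and C3 is the methylene end, with C3-C6 drawn as the double bond. So the two atoms that meet, C3 and C5, are the outer ends of the two arms.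

Nothing else is attached at the reacting atoms. The carbons carry hydrogen alone: two each on C3, C4 and C5, one each on C6 and C7. There is no substituent anywhere in the molecule.

At the saddle point the reacting atoms C3, C5, C7, C4, S9 and C6 form a ring of six atoms, in a boat shape.

What is new in the product: the new C3-C5 bond joins the two methylene ends into a five-carbon chain. At one terminus C6-S9 rises to a double bond, a thioaldehyde, with S9 now bound to C6 alone. At the other terminus C4-C7 rises to a double bond, with C4 now a methylene end. C7-C5 drops to a single bond, and C3-C6 drops to a single bond.

Electronic energies in the gas phase, barriers from the reactant at its lowest located minimum; both levels on geometries from B3LYP-D3(BJ)/def2-SVP. From B3LYP-D3(BJ)/def2-SVP to B3LYP-D3(BJ)/def2-TZVP this step's barrier goes from 25.6 kcal/mol to 26.6 kcal/mol: by +1.0 kcal/mol. For that change the class's median is -1.3 kcal/mol over 2,091 steps computed alike; eight of ten lie between -2.2 kcal/mol and -0.1 kcal/mol; this step lies over the upper end of that span. A next step of this class computed alike: its barrier at B3LYP-D3(BJ)/def2-SVP plus the class's median, give or take 1.2 kcal/mol, is what to expect at B3LYP-D3(BJ)/def2-TZVP: it held in eight of ten or more of these steps. Tried on this step: 24.3 kcal/mol expected, 26.6 kcal/mol found at B3LYP-D3(BJ)/def2-TZVP: off by 2.3 kcal/mol, outside the allowance.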